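`COC(=O)[CH:9]=[N+:1]=[N-:6].C/[N:7]=[CH:4]/CC(F)(F)F`

C9-C4 and N6-N7 are the two bonds to be made in `COC(=O)[CH:9]=[N+:1]=[N-:6].C/[N:7]=[CH:4]/CC(F)(F)F>>COC(=O)[C@H:9]1[N:1]=[N:6][N:7](C)[C@H:4]1CC(F)(F)F`. No bond is lost outright: C9-N1 drops to a single bond, C4-N7 drops to a single bond, and N1-N6 is drawn double on both sides of the arrow.

The step drawn here, read from left to right, is a 1,3-dipolar cycloaddition of a diazo compound to an imine.

What does the diazo compound bring? It is methyl diazoacetate, `COC(=O)[CH:9]=[N+:1]=[N-:6]`. C9 bears one hydrogen and the ester group, whose carbonyl carbon is joined directly to C9 and whose methoxy oxygen carries the methyl group. C9 is double-bonded to N1, and N1 is double-bonded to N6, which gives an unbranched chain of three atoms. As drawn, N1 has a formal positive charge and the terminal atom N6 a formal negative charge.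

What does the imine bring? In `C/[N:7]=[CH:4]/CC(F)(F)F`, N7 bears a methyl group and is double-bonded to C4. C4 bears one hydrogen and a methylene group, and that methylene group carries a trifluoromethyl group. The imine is drawn as the E isomer, and neither C4 nor N7 has a formal charge.

Which end meets which? The two ends of the chain, C9 and N6, meet the two atoms of the imine double bond: C9 meets C4, and N6 meets N7.

What is new in `COC(=O)[C@H:9]1[N:1]=[N:6][N:7](C)[C@H:4]1CC(F)(F)F`? A five-membered ring of C9, N1, N6, N7 and C4 has closed, and the formal charges are gone. C9 and C4 are each drawn as a stereocentre, with the ester group on C9 and the side chain on C4.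

The geometries come from B3LYP-D3(BJ)/def2-SVP; the barriers, electronic energies in the gas phase, count from the separated molecules. At B3LYP-D3(BJ)/def2-SVP this step's barrier is 19.8 kcal/mol, at ωB97M-V/def2-TZVP 23.5 kcal/mol: a move by +3.7 kcal/mol. Over 54 steps of the class, computed alike, that change has a median of +3.2 kcal/mol; its middle eight tenths run from +2.0 kcal/mol to +4.2 kcal/mol: this step lies inside that span. In eight of ten or more of these steps the class's median, added to the barrier at B3LYP-D3(BJ)/def2-SVP, gave the barrier at ωB97M-V/def2-TZVP to within 1.2 kcal/mol: on a next step of the class computed alike allow for that much. This step's own sum, 23.0 kcal/mol, misses its barrier at ωB97M-V/def2-TZVP by 0.5 kcal/mol: within the allowance; without the median added the miss is 3.7 kcal/mol; this step is itself among the 54 steps counted.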